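Note to self, start with the drawing: `Cc1cccc(C)c1N1C(=O)[C@H](C[C@H]2CNc3ccccc32)[N@@+:4]([CH2:3][CH:9]=[CH2:8])([O-:6])C2(CCN(C)CC2)C1=O>>C1C2(C(=O)N(C(=O)[C@H](C[C@@H]3c4c(cccc4)NC3)[N:4]2[O:6][CH2:8][CH:9]=[CH2:3])c2c(cccc2C)C)CCN(C)C1`. N4 carries the formal plus charge and O6, bonded to it, the formal minus. The other groups on N4 are an allyl group, joined through its methylene C3, and two ring carbons. One ring carbon is a CH bearing a side chain with an indoline. The other is the spiro carbon of an N-methylpiperidine ring. Each of these two ring carbons is bonded to a carbonyl carbon. C9 is the middle carbon of the allyl group, and C8 is its terminal carbon, doubly bonded to C9.

The reaction is a [2,3]-sigmatropic shift of an N-allyl amine oxide.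

So C8-O6 forms and C3-N4 breaks. C8-C9 falls to a single bond, and C9-C3 becomes double. In the product O6 carries the allyl group through C8, and N4 has lost its charge.

What would the structures alone suggest? The forecaster reasoned that the neighbouring carbonyl groups would make N4 a better leaving group. It reasoned that the same groups would make O6 somewhat less nucleophilic. The forecaster thought that O6 might also have to give up part of its electrostatic contacts in the reactant. The forecaster judged that the barrier should come from the balance of these effects. The forecaster expected an early transition state, with C3-N4 stretched and C8-O6 long. It reasoned that bond breaking would run ahead of bond making there.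

Now the numbers. The origin of the structures and energies is OrbMol v2 (a neural network potential). Throughout, gas-phase electronic energy is meant, measured from the path's first minimum, where nothing else is named.

The reactant has C3-N4 measuring 1.52 Å at the start of the path. The saddle point has lengths of 2.02 Å for C8-O6 and 2.08 Å for C3-N4 at the saddle point. For the forming bond, the forecast of 2.15 Å for C8-O6 proved 0.13 Å too long. The forecast of 1.98 Å for C3-N4 was 0.10 Å too short. The product has C8-O6 measuring 1.43 Å in the path's last minimum.

How far have the bonds changed at the transition state? Here the bond orders are of Wiberg's kind, computed with GFN2-xTB. The two drawn bond changes appear as a C8-O6 bond order of 0.39 at the saddle point and a C3-N4 bond order of 0.33. Within the allyl unit, the optimised structure has a C9-C3 bond order of 1.49 and a C8-C9 bond order of 1.46.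

How high is the climb? It comes out as a barrier of 20.0 kcal/mol. The blind forecast of 17.0 kcal/mol for the barrier lay 3.0 kcal/mol too low. The path started from a single starting conformer.

And the energy of the product? The computation shows a -13.1 kcal/mol reaction energy, between the path's two minima. The potential was fitted to ωB97M-V with def2-TZVPD. The energy of the saddle point was lowered by three tenths of a kcal/mol, to match DFT on steps of this kind.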